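`C/[N:4]=[N+:2](\C)[N-:6]c1ccccc1.CO[C:1]#[CH:3]`

The bonds change in a ring of five atoms, N4, N2, N6, C1 and C3, and the reaction as drawn is `C/[N:4]=[N+:2](\C)[N-:6]c1ccccc1.CO[C:1]#[CH:3]>>CO[C:1]1=[CH:3][N:4](C)[N:2](C)[N:6]1c1ccccc1`. Three of these atoms belong to an open chain of nitrogens, in which N2 stands in the middle, double-bonded to N4 and single-bonded to N6. N2 carries a formal positive charge and N6 a formal negative charge, and the chain as a whole is a neutral dipole. A methyl group stands on N4, a second methyl group on N2, and a phenyl group on N6. The remaining two atoms belong to a terminal alkyne: C1 and C3 are joined by a triple bond, C1 bears a methoxy group through its oxygen, and C3 bears a hydrogen. The two end atoms of the nitrogen chain add across the alkyne: N4-C3 forms at the hydrogen-bearing carbon, and N6-C1 forms at the methoxy-bearing carbon. No bond breaks. N4-N2 drops to a single bond, and C3-C1 drops to a double bond. The product has a new ring of five atoms, three nitrogens in a row and two carbons, and none of the five carries a formal charge.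

47 reactions that we have computed ourselves make up a card (the numbers of one class's reactions, counted together) of this reaction's class: each is, as drawn, a 1,3-dipolar cycloaddition of an azimine to an alkyne; they all pair an azimine that bears methyl groups on its middle nitrogen and one end nitrogen and a group on the other, with a terminal alkyne; of each the card counts the path that bonds the substituted carbon of the alkyne to the end nitrogen of the dipole that bears no methyl group; their size: 15 to 19 non-hydrogen atoms in all. Electronic energies throughout, at ωB97M-V/def2-TZVP//B3LYP-D3(BJ)/def2-SVP in the gas phase; barriers are measured from the separated molecules. Eight of ten barriers of the card lie between 11.3 kcal/mol and 17.7 kcal/mol; the median is 15.1 kcal/mol. For a member left out, the estimate by the others' median lies 2.4 kcal/mol from its calculated barrier on the mean; it comes within two kcal/mol for 51% of the members. For this reaction the estimate, the median of the other members, is 15.2 kcal/mol. The barrier that the calculation finds for this reaction is 13.3 kcal/mol. That lies inside the span of the card's middle eight tenths. The estimate came out 1.9 kcal/mol too high, a miss smaller than the card's mean error of 2.4 kcal/mol. At the saddle point, for N4-C3 eight of ten of the card's reactions have 1.96 Å to 2.06 Å, the card estimates 2.01 Å, and the calculation gives 2.10 Å; for N6-C1 eight of ten of the card's reactions have 2.24 Å to 2.46 Å, the card estimates 2.33 Å, and the calculation gives 2.22 Å. Which of the two forming bonds is the longer, the estimate has right: N6-C1.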